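The forecaster thought at once of a group transfer, in which a carbon fragment and an amine hydrogen would be handed together to the imine partner. What has to be known before that can be weighed? The structures come before anything else. The reactants are `CC[CH:1]([NH2:3])[CH2:4]O` and `[NH:5]=[CH2:9]`, and the products are `[H]/[N:3]=[CH:1]/CC` and `O[CH2:4][CH2:9][NH2:5]`. Set side by side, the two drawings say which bonds change. C4-C9 forms and N5-H3 forms. C4-C1 breaks and H3-N3 breaks. C1-N3 rises to a double bond, and C9-N5 drops to a single bond. The six reacting atoms make one ring at the saddle point.

Where in that ring would the saddle point sit? The forecaster reasoned that the bonds given up and the bonds made are of the same kinds, so that the two sides should lie close in energy. It reasoned from this that the transition state would be central, with both carbon-carbon contacts stretched and the hydrogen roughly shared between the two nitrogens. How high would the barrier be? The forecaster argued that cleaving a carbon-carbon single bond in a neutral ring should cost a great deal, because a directional carbon orbital would overlap poorly with two partners at once. It thought that the oxygen on the migrating carbon would do nothing to ease the stretch, and that the unhindered imine nitrogen should take up the hydrogen readily.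

What does the geometry at the saddle point look like? The calculation gives lengths of 2.44 Å for C4-C9 and 1.16 Å for N5-H3 and 2.24 Å for C4-C1 and 1.42 Å for H3-N3 at the transition state. Lengths alone do not say how far a bond has changed, and a second measure is needed: the bond orders are of Wiberg's kind, in the IAO basis and the charges are IAO charges, at B3LYP-D3(BJ)/def2-SVP on the data set's geometries. On the new carbon-carbon contact, C4-C9 stands at 31% of its change in bond order at the transition state, and on the one that breaks, C4-C1 stands at 56% of its change in bond order. On the hydrogen, N5-H3 stands at 61% of its change in bond order, and H3-N3 stands at 64% of its change in bond order. On the two bonds at C4: at the transition state, C4-C9 is less advanced than C4-C1. What of the four as a set? In the calculation, the four forming and breaking bonds have made 53% of their change in bond order on average at the transition state, and the ring shows a synchronicity of 0.86 at the transition state.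

Now the energies, and with them the question of what exactly is quoted: energies are given in electronic energy at B3LYP-D3/TZVP in the gas phase, unless something else is named, and a barrier is counted from the separate reactants, each as the data set optimised it on its own. The saddle point and the energies, at B3LYP-D3/TZVP, come from the RGD1 data set, which assigned the saddle point to this reaction with a trained classifier and reports no path followed from it at a DFT level; ours, on the data set's geometries, are the bond orders and charges, at B3LYP-D3(BJ)/def2-SVP. The calculation gives a 63.6 kcal/mol barrier in electronic energy at B3LYP-D3/TZVP in the gas phase (above the separate reactants, each as the data set optimised it on its own). How do the two sides compare? The calculation gives a reaction energy of -3.4 kcal/mol in electronic energy at B3LYP-D3/TZVP in the gas phase (between the molecules of the two sides, each as the data set optimised it on its own). For the back reaction it gives a reverse barrier in electronic energy at B3LYP-D3/TZVP in the gas phase (above the separate products, each as the data set optimised it on its own) that comes to 67.0 kcal/mol.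

What became of each item? On the place of the saddle point: the blind forecast that the transition state would be central holds: the saddle point is central. On the new carbon-carbon contact: the blind forecast of 2.20 Å for C4-C9 at the transition state was 0.24 Å too short. On the hydrogen and its new nitrogen: the forecast of 1.30 Å for N5-H3 was 0.14 Å too long, which counts as a hit. On the height: the blind forecast of 49.0 kcal/mol for the barrier in electronic energy at B3LYP-D3/TZVP in the gas phase (above the separate reactants, each as the data set optimised it on its own) was 14.6 kcal/mol too low.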